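`COCc1cccc([C:9]#[N+:1][S-:4])c1.Br[C:5]#[CH:2]>>COCc1cccc(-[c:9]2[n:1][s:4][cH:2][c:5]2Br)c1`

`COCc1cccc([C:9]#[N+:1][S-:4])c1.Cl[C:5]#[CH:2]>>COCc1cccc(-[c:9]2[n:1][s:4][cH:2][c:5]2Cl)c1`

As drawn, from left to right, either reaction is a 1,3-dipolar cycloaddition of a nitrile sulfide to an alkyne.

What stays the same in both reactions is the partner that carries the dipole: a benzene ring with a methoxymethyl group and, meta to it, a nitrile sulfide unit. That unit is a chain of three atoms, C9, N1 and S4. C9 is joined to the benzene ring and tied to N1 by a triple bond, N1 has a positive formal charge and S4 a negative one. The other partner is a terminal alkyne, with a triple bond between C5 and C2 and one hydrogen on C2.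

In the bromo member and the chloro member alike, two bonds form, C9-C5 and S4-C2, and no bond is drawn as breaking. C9-N1 and C5-C2, both triple on the left, are ring bonds on the right. The ring that closes has five atoms: C9, N1, S4, C2 and C5.

The one group that changes is the halogen on C5: bromine in the bromo member, chlorine in the chloro member. It sits directly on a reacting atom, one end of the new bond C9-C5.

The products are isothiazoles with the substituted benzene ring on C9, the halogen on C5 and the hydrogen on C2: a bromo isothiazole from the bromo member, a chloro isothiazole from the chloro member.

A barrier means, for both members, the height above the separated molecules; all barriers here are electronic energies in the gas phase; both levels are asked on one set of geometries, optimised at B3LYP-D3(BJ)/def2-SVP; a gap is called only where it is larger than 1.0 kcal/mol.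

The bromo member comes to a barrier of 7.2 kcal/mol at B3LYP-D3(BJ)/def2-SVP, the chloro member to one of 7.7 kcal/mol: 0.5 kcal/mol apart, and so too close to call.

At B3LYP-D3(BJ)/def2-TZVP the barrier is 9.0 kcal/mol for the bromo member and 10.3 kcal/mol for the chloro member: the bromo member has the lower one, by 1.3 kcal/mol.

The bromo member's barrier moves by +1.8 kcal/mol from B3LYP-D3(BJ)/def2-SVP to B3LYP-D3(BJ)/def2-TZVP, the chloro member's by +2.6 kcal/mol; with its sign, as the chloro member's barrier less the bromo member's, the gap reads +0.5 kcal/mol and then +1.3 kcal/mol: a move of 0.8 kcal/mol.

Over 312 counted pairs, made of 247 reactions of this class, barriers move by 2.2 kcal/mol in the median, gaps by 0.2 kcal/mol, each taken without its sign; in eight of ten pairs the gap moves by 0.6 kcal/mol at most; the order that is called at B3LYP-D3(BJ)/def2-SVP, in 99 pairs, stands at B3LYP-D3(BJ)/def2-TZVP in 81, is turned round in none and is too close to call in 18; this pair is one of those counted.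

Turning to a further pair of the class, the estimate of the gap at B3LYP-D3(BJ)/def2-TZVP is the gap at B3LYP-D3(BJ)/def2-SVP, to within 0.6 kcal/mol in eight cases of ten; a barrier by itself moves by 2.2 kcal/mol in the median, at least twice as far as a gap (0.2 kcal/mol); what is counted is how the change of level carries through a pair, not the error of either level.

The gap of this pair moves by 0.8 kcal/mol, which lies beyond the 0.6 kcal/mol of eight in ten; and an order that cannot be called at B3LYP-D3(BJ)/def2-SVP is called at B3LYP-D3(BJ)/def2-TZVP: the lower barrier is the bromo member's.

How often such an estimate holds was counted on some computed cases of the class; for further cases it may hold less often.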